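`CC(C)[N+:3]([B-:6](F)(F)[CH2:2][CH:4]=[CH2:7])=[CH2:9]>>CC(C)[N:3]([B:6](F)F)[CH2:9][CH2:7][CH:4]=[CH2:2]`

`CC(C)(C)[N+:3]([B-:6](F)(F)[CH2:2][CH:4]=[CH2:7])=[CH2:9]>>CC(C)(C)[N:3]([B:6](F)F)[CH2:9][CH2:7][CH:4]=[CH2:2]`

Each of the two reactions drawn here, read from left to right, is a transfer of the allyl group from boron to the imine carbon within the adduct of an allylborane with an imine, over a ring of six, giving an aminoborane.

What stays the same in both reactions is the framework around boron and nitrogen. In the isopropyl member, drawn first, and the tert-butyl member, drawn second, B6 carries two fluorine atoms and an allyl chain and is bonded to N3. The chain runs from C2, the methylene carbon on boron, through C4 to the terminal methylene carbon C7, with a double bond between C4 and C7. N3 is joined by a double bond to the methylene carbon C9. The drawing places a formal positive charge on N3 and a formal negative charge on B6. In each reaction, C7-C9 forms and C2-B6 breaks. C4-C2 rises to a double bond, C7-C4 drops to a single bond, and N3-C9 drops to a single bond. The one group that is changed is the alkyl group on N3: isopropyl in the isopropyl member, tert-butyl in the tert-butyl member. N3 is an end of neither the bond that forms nor the bond that breaks; it stands directly next to C9, an end of the new bond, and next to B6, an end of the broken one. In each product, N3 is bonded to B6, which keeps its two fluorine atoms, to the alkyl group and to C9, and C9 starts a four-carbon chain through C7 and C4 that ends in the double bond between C4 and C2.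

Each structure is the one optimised at B3LYP-D3(BJ)/def2-SVP, whatever the level of its energy; no lower barrier is named where the two lie within 1.0 kcal/mol; either member's barrier starts from the reactant at its lowest located minimum; the kind of energy and the medium stay the same throughout: electronic energy, in the gas phase.

The isopropyl member's barrier stands at 7.1 kcal/mol and the tert-butyl member's at 8.3 kcal/mol at B3LYP-D3(BJ)/def2-SVP; between the two lies a gap of 1.2 kcal/mol, the isopropyl member being the lower.

At ωB97M-V/def2-TZVP the barrier is 10.4 kcal/mol for the isopropyl member and 11.6 kcal/mol for the tert-butyl member; the gap is 1.2 kcal/mol, and the lower barrier is the isopropyl member's.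

With the change of level the isopropyl member's barrier moves by +3.3 kcal/mol and the tert-butyl member's by +3.3 kcal/mol: taken as the tert-butyl member's barrier less the isopropyl member's, the gap is +1.2 kcal/mol before the change and after, the same to the tenth.

With 101 pairs of 97 reactions of this class counted, the sizes of the moves have these medians: 4.1 kcal/mol for a barrier, 0.4 kcal/mol for a gap; for eight of ten gaps the move is 0.7 kcal/mol or less; 71 of the pairs have a gap that is called at B3LYP-D3(BJ)/def2-SVP: at ωB97M-V/def2-TZVP the order is kept in 70 of these, turned round in none and too close to call in 1; this pair is one of those counted.

Turning to a further pair of the class, the gap at B3LYP-D3(BJ)/def2-SVP carries over to ωB97M-V/def2-TZVP as it is, within 0.7 kcal/mol in eight cases of ten; a barrier by itself moves by 4.1 kcal/mol in the median, at least twice as far as a gap (0.4 kcal/mol); how true either level is lies outside these numbers.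

This pair's gap moves by 0.0 kcal/mol, within the allowance of 0.7 kcal/mol; the order of the two holds, with the isopropyl member the lower at B3LYP-D3(BJ)/def2-SVP as at ωB97M-V/def2-TZVP.

How often such an estimate holds was counted on some computed cases of the class; for further cases it may hold less often.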